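Student: If I take one saddle point to other levels of theory, what barrier do I get at each?

Tutor: Let us begin with what is drawn: `[CH:2]#[N+:1][NH-:7].Cc1ccc([C:5]#[C:9]C)cc1>>Cc1ccc(-[c:5]2[nH:7][n:1][cH:2][c:9]2C)cc1`. In the first partner, C2 carries a hydrogen and is triple-bonded to N1, which has a formal positive charge. N1 is joined to N7, and N7 carries a hydrogen and a formal negative charge. In the alkyne, C5 carries the para-methylphenyl group and C9 carries a methyl group. On the right of the arrow, C2 is bonded to C9 and N7 is bonded to C5, so two bonds form, C2-C9 and N7-C5, and the product holds a five-membered ring of C5, N7, N1, C2 and C9. The step drawn here, read from left to right, is a 1,3-dipolar cycloaddition of a nitrile imine to an alkyne.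

The saddle point and the minima on both sides were optimised at B3LYP-D3(BJ)/def2-SVP in the gas phase, and every other level here is a single point on those geometries. So we have two questions to take in turn. How high is the barrier at each level? And how large is the shift from the geometry's own level to each of the others?

Unless something else is named, barriers are counted from the complex of the two partners and given in electronic energy, in the gas phase, at B3LYP-D3(BJ)/def2-SVP. We start from the geometry's own level, where the calculation gives a barrier of 14.9 kcal/mol in electronic energy above the complex of the two partners at B3LYP-D3(BJ)/def2-SVP in the gas phase. Keep the name of the first functional and take the other basis set, and you have a barrier of 13.7 kcal/mol in electronic energy above the complex of the two partners at B3LYP-D3(BJ)/6-31G(d)//B3LYP-D3(BJ)/def2-SVP in the gas phase. A second functional enters with a barrier of 14.0 kcal/mol in electronic energy above the complex of the two partners at PBE0-D3(BJ)/def2-SVP//B3LYP-D3(BJ)/def2-SVP in the gas phase. Its partner in the other basis set comes out as a barrier of 14.6 kcal/mol in electronic energy above the complex of the two partners at PBE0-D3(BJ)/def2-TZVP//B3LYP-D3(BJ)/def2-SVP in the gas phase. Two levels remain on our way through the names. One of them yields a barrier of 15.9 kcal/mol in electronic energy above the complex of the two partners at ωB97M-V/def2-TZVP//B3LYP-D3(BJ)/def2-SVP in the gas phase. The last one yields a barrier of 18.0 kcal/mol in electronic energy above the complex of the two partners at ωB97X-D/def2-TZVP//B3LYP-D3(BJ)/def2-SVP in the gas phase.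

You may also ask what separates the two ends of the path. Take the levels in the same order. The first entry is a reaction energy of -99.8 kcal/mol in electronic energy between the minima at the two ends of the path at B3LYP-D3(BJ)/def2-SVP in the gas phase. Beside it stands a reaction energy of -100.4 kcal/mol in electronic energy between the minima at the two ends of the path at B3LYP-D3(BJ)/6-31G(d)//B3LYP-D3(BJ)/def2-SVP in the gas phase. The second functional offers a reaction energy of -110.9 kcal/mol in electronic energy between the minima at the two ends of the path at PBE0-D3(BJ)/def2-SVP//B3LYP-D3(BJ)/def2-SVP in the gas phase. Its partner offers a reaction energy of -105.6 kcal/mol in electronic energy between the minima at the two ends of the path at PBE0-D3(BJ)/def2-TZVP//B3LYP-D3(BJ)/def2-SVP in the gas phase. Then comes a reaction energy of -103.7 kcal/mol in electronic energy between the minima at the two ends of the path at ωB97M-V/def2-TZVP//B3LYP-D3(BJ)/def2-SVP in the gas phase. The last entry is a reaction energy of -102.8 kcal/mol in electronic energy between the minima at the two ends of the path at ωB97X-D/def2-TZVP//B3LYP-D3(BJ)/def2-SVP in the gas phase.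

Now for your barriers again, each set against the geometry's own level, one shift at a time. From B3LYP-D3(BJ)/def2-SVP to B3LYP-D3(BJ)/6-31G(d)//B3LYP-D3(BJ)/def2-SVP the barrier, counted from the complex of the two partners, falls by 1.2 kcal/mol; both barriers are in electronic energy in the gas phase. Next, from B3LYP-D3(BJ)/def2-SVP to PBE0-D3(BJ)/def2-SVP//B3LYP-D3(BJ)/def2-SVP the barrier, counted from the complex of the two partners, moves by 0.9 kcal/mol: the two values count as about the same; both barriers are in electronic energy in the gas phase. For the partner of that level, from B3LYP-D3(BJ)/def2-SVP to PBE0-D3(BJ)/def2-TZVP//B3LYP-D3(BJ)/def2-SVP the barrier, counted from the complex of the two partners, moves by 0.3 kcal/mol: the two values count as about the same; both barriers are in electronic energy in the gas phase. Then, from B3LYP-D3(BJ)/def2-SVP to ωB97M-V/def2-TZVP//B3LYP-D3(BJ)/def2-SVP the barrier, counted from the complex of the two partners, moves by 1.0 kcal/mol: the two values count as about the same; both barriers are in electronic energy in the gas phase. And for the last of our levels, from B3LYP-D3(BJ)/def2-SVP to ωB97X-D/def2-TZVP//B3LYP-D3(BJ)/def2-SVP the barrier, counted from the complex of the two partners, rises by 3.1 kcal/mol; both barriers are in electronic energy in the gas phase.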